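Question: for the oxygen transfer `C[Se][CH:8]=[CH2:1].C[C:7](=[O:6])[O:9][OH:3]>>C[Se][C@@H:8]1[CH2:1][O:3]1.C[C:7]([OH:6])=[O:9]`, where along the path does the transition state lie, how high is it, and in what sequence do the bonds change?

Read the structures as drawn. In `C[Se][CH:8]=[CH2:1]` the carbon-carbon double bond joins a methylene end, C1, to C8, and C8 carries the methylselanyl group. In `C[C:7](=[O:6])[O:9][OH:3]` the acetyl carbon C7 bears the carbonyl oxygen O6 and the oxygen O9; O9 is bonded to O3, and O3 carries H3. The products are `C[Se][C@@H:8]1[CH2:1][O:3]1`, a three-membered ring of two carbons and one oxygen, and `C[C:7](=[O:9])[OH:6]`. The bonds C1-O3, C8-O3 and H3-O6 form. The bonds O3-H3 and O3-O9 break. The bonds C1-C8 and C7-O6 drop to single bonds, and C7-O9 rises to a double bond.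

From the structures alone, the forecaster reasoned that all the bond changes would belong to a single passage, so that the path would run in one stage. The forecaster thought that the lone pair on selenium would feed into the double bond and would put the greatest nucleophilic density on the carbon remote from selenium. O3 was therefore expected to lean toward C1, so that C1-O3 would change ahead of C8-O3. The forecaster judged that such an alkene and an already activated oxidant should need only a small climb from the complex. A small climb was expected to go with a transition state reached before the midpoint of the path.

Now the calculation. Two conventions come first: what follows is electronic energy at B3LYP-D3(BJ)/def2-SVP in the gas phase wherever nothing else is named, with each barrier counted from the complex of the two partners, and by bond order is meant the Wiberg bond order in the IAO basis, by charge the IAO charge.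

The location of the saddle point is the opening item: the transition state comes at 24% of the stretch of the path in which the bonds change. The blind forecast that the transition state would be early holds: judged by how far the bond changes have come, the transition state is early. For its height the calculation gives a barrier in electronic energy above the complex of the two partners at B3LYP-D3(BJ)/def2-SVP in the gas phase that comes to 18.0 kcal/mol. On the same geometry there is also a barrier in electronic energy above the complex of the two partners at ωB97M-V/def2-TZVP//B3LYP-D3(BJ)/def2-SVP in the gas phase that comes to 29.1 kcal/mol. Regarding the height, the blind forecast of 12.0 kcal/mol for the barrier in electronic energy above the complex of the two partners at B3LYP-D3(BJ)/def2-SVP in the gas phase lies 6.0 kcal/mol under the calculated value.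

Past the saddle point, look at the middle of the stretch, and there at the two bonds from O3 to carbon, the bond between the two oxygens, and the position of the proton. 50% into the stretch of the path in which the bonds change, the electronic energy at B3LYP-D3(BJ)/def2-SVP in the gas phase stands at 3.1 kcal/mol above the complex of the two partners; C1-O3 is 1.51 Å long (bond order 0.86), C8-O3 is 2.21 Å long (0.25), H3-O6 is 1.64 Å long (0.17), O3-H3 is 1.02 Å long (0.69), O3-O9 is 2.16 Å long (0.12).

What remains to be looked at is the second carbon-oxygen contact and the passage of H3 from one oxygen to the other. Of the proton's two bonds the computed path says that along the path H3-O6 and O3-H3 change together. Set against the oxygen-oxygen bond, along the path O3-H3 lags behind O3-O9, and along the path C8-O3 lags behind O3-O9.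

Near the product end the ring and the new acid can be inspected. 99% into the stretch of the path in which the bonds change, the electronic energy at B3LYP-D3(BJ)/def2-SVP in the gas phase stands at 30.6 kcal/mol below the complex of the two partners; C1-O3 is 1.40 Å long (bond order 0.96), C8-O3 is 1.71 Å long (0.75), H3-O6 is 1.01 Å long (0.69), O3-H3 is 1.58 Å long (0.17), O3-O9 is 2.60 Å long (0.01).

Turning to the sequence at the two carbons: the blind forecast that C1-O3 would change before C8-O3 along the path holds: along the path C1-O3 changes before C8-O3. As to the shape of the whole path, the forecast that the path would run in one stage does not hold: the path runs in two stages through a single transition state, with no minimum between them.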